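Groups at the reacting atoms, read off `FC(F)(F)c1ccc([N:7]=[N+:4]=[N-:3])cc1.FC(F)C[C:6]#[CH:9]>>FC(F)C[c:6]1[n:7](-c2ccc(C(F)(F)F)cc2)[n:4][n:3][cH:9]1`: N7, the substituted end of the azide, sits on a benzene ring that carries a trifluoromethyl group para to it. C6, the inner alkyne carbon, bears a methylene, and the next carbon along the chain has two fluorines and one hydrogen. C9, the terminal alkyne carbon, bears one hydrogen. The step drawn here, read from left to right, is a 1,3-dipolar cycloaddition of an azide to an alkyne.

The azide chain runs N7, N4, N3, with both links drawn as double bonds, a formal plus on N4 and a formal minus on N3. The alkyne partner brings C6 and C9, joined by a triple bond. Two bonds form: N7-C6 and N3-C9. That pairs the aryl-bearing nitrogen with the substituted alkyne carbon, and the bare azide end with the terminal carbon. The product is a triazole, a five-membered ring of three nitrogens and two carbons, and it carries no formal charge. C6-C9, the triple bond of the alkyne, and N4-N3, a double bond of the azide, are both ring bonds in the product. The benzene ring on N7 and the fluorinated chain on C6 now stand on neighbouring ring atoms, and C9, bonded to N3, bears the ring's one carbon-bound hydrogen.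

Barriers from the complex of the two partners, in electronic energy, in the gas phase, on geometries optimised at B3LYP-D3(BJ)/def2-SVP. This step's barrier is 20.1 kcal/mol at B3LYP/def2-SVP and 20.7 kcal/mol at B3LYP-D3(BJ)/def2-SVP: it moves by +0.6 kcal/mol. In its class the 93 steps computed alike have a median move of -1.0 kcal/mol; between -1.9 kcal/mol and +0.4 kcal/mol fall eight of ten moves: this step lies over the upper end of that span. Here the allowance outweighs the class's median move, -1.0 kcal/mol; for a next step computed alike expect the barrier at B3LYP-D3(BJ)/def2-SVP within 1.4 kcal/mol of its barrier at B3LYP/def2-SVP plus the class's median: in eight of ten cases or more a counted step stayed within the allowance. By themselves this step's two barriers differ by 0.6 kcal/mol; counting the median in, the sum is 19.1 kcal/mol, the distance 1.6 kcal/mol: outside the allowance; for this one step adding the median widens the miss. This step belongs to the 93 steps counted.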